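`[CH:8]#[N+:4][NH-:3].CC/[CH:9]=[CH:2]/C`

Today you follow one ring closure from end to end, so keep the labelled atoms in view.

Begin with the ring of atoms in which the bonds change: C8, N4, N3, C2 and C9, five atoms in all. Three of them come from the small partner `[CH:8]#[N+:4][NH-:3]`, a chain in which C8 is drawn with a triple bond to a positively charged N4, and N4 carries a negatively charged N3 that holds one hydrogen. The other two come from the alkene `CC/[CH:9]=[CH:2]/C`, where C9 bears an ethyl group and C2 bears a methyl group, on opposite sides of the double bond. The product is `CC[C@H:9]1[CH:8]=[N:4][NH:3][C@@H:2]1C`, a five-membered ring.

What has to happen? Read it off the drawings. C8-C9 forms, and N3-C2 forms; these are the two new bonds that join the ends of the chain to the two alkene carbons. Inside the chain, C8-N4 drops to a double bond. In the alkene, C9-C2 drops to a single bond. The formal charges on N4 and N3 are gone in the product.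

That leaves you with things the drawings do not tell. Where on the way does the transition state lie? How high is it? How long are the two new bonds at a given place on the path, and what is the energy there?

Two conventions are needed for this walk. For the bonds, by bond order is meant the Wiberg bond order in the IAO basis, by charge the IAO charge. For the heights, energies are given in electronic energy at B3LYP-D3(BJ)/def2-SVP in the gas phase, unless something else is named, and a barrier is counted from the complex of the two partners.

Now start at the reactant end and look at the two gaps that must close, one between the carbon end of the chain and the ethyl-bearing carbon, one between the nitrogen end and the methyl-bearing carbon. In the calculation, at 3% of the stretch of the path in which the bonds change the electronic energy at B3LYP-D3(BJ)/def2-SVP in the gas phase is 7.9 kcal/mol above the complex of the two partners, with C8-C9 at 2.63 Å (bond order 0.07), N3-C2 at 2.70 Å (0.06).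

Does the path pause anywhere, in an intermediate? The computed answer is that the path runs in one stage.

Where is the top? Moving on along the same two gaps, the transition state lies at 31% of the stretch of the path in which the bonds change. And how is that position to be judged? By the calculation's measure, judged by how far the bond changes have come, the transition state is early.

How high is that top? The path itself shows a barrier in electronic energy above the complex of the two partners at B3LYP-D3(BJ)/def2-SVP in the gas phase that comes to 12.1 kcal/mol. On the same geometries, a second treatment yields a barrier in electronic energy above the complex of the two partners at ωB97M-V/def2-TZVP//B3LYP-D3(BJ)/def2-SVP in the gas phase that comes to 14.1 kcal/mol.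

You will ask about the progress of each new bond taken by itself. For the carbon-carbon one, C8-C9 is half changed at 46% of the stretch of the path in which the bonds change. For the nitrogen-carbon one, N3-C2 is half changed at 54% of that stretch.

Finally, go over to the product side of the top and look once again at the same pair of distances, now inside a ring that is closing, and at the energy that belongs to them. There the optimised path has this: at 76% of the stretch of the path in which the bonds change the electronic energy at B3LYP-D3(BJ)/def2-SVP in the gas phase is 18.3 kcal/mol below the complex of the two partners, with C8-C9 at 1.72 Å (bond order 0.87), N3-C2 at 2.01 Å (0.72).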